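At the saddle point of this step, how much of the bond from nitrogen to carbon is already gone, and how much of the new bond to oxygen is there? Look at the drawing with me: `C[C:3]#[C:9][CH2:2][N@@+:8](C)(c1ccccc1)[O-:5]>>C[C:3](=[C:9]=[CH2:2])[O:5][N:8](C)c1ccccc1`. The step drawn here, read from left to right, is a [2,3] shift of propargylamine N-oxides to O-allenyl hydroxylamines.

Start with what you can read off the structures. On the left, N8 carries a formal positive charge and O5 a formal negative one. N8 also holds a methyl group, a phenyl ring and the methylene carbon C2. C2 is joined to C9, and C9 is triple-bonded to C3, which bears a methyl group. On the right, the formal charges are gone, C3 carries O5, and N8 keeps its methyl group and phenyl ring.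

What has to change? C3-O5 forms and C2-N8 breaks. Between the carbons, C9-C2 is drawn single on the left and double on the right, while C3-C9 is drawn triple on the left and double on the right. O5 and C3 are the two ends of the chain O5, N8, C2, C9, C3.

So what are the open questions for you? How long are the two reacting bonds at the saddle point? Which has come further? How high is the climb, and where does the step end?

Take the lengths. The optimised saddle point, with a single imaginary frequency of 67i cm-1, has 2.60 Å for C3-O5 and 1.99 Å for C2-N8 at the transition state. Set those beside a C2-N8 distance of 1.54 Å at the reactant end of the path and a C3-O5 distance of 1.40 Å at the product end of the path.

How far has each bond come? Bond orders are Wiberg bond orders in the IAO basis and charges are IAO charges, at B3LYP-D3(BJ)/def2-SVP. At the saddle point you find C3-O5 with a bond order of 0.11 at the transition state and C2-N8 with a bond order of 0.47. C3-O5 has made 10% of its change in bond order, and C2-N8 has made 46% of its change in bond order. At the transition state, C3-O5 is less advanced than C2-N8. On average the two forming and breaking bonds stand at 28% of their change in bond order at the transition state, and this is an early transition state.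

What becomes of the negative charge on O5? You start from a charge of -0.69 e on O5 at the reactant end of the path and arrive at a charge of -0.53 e on O5 at the transition state. And C2, the carbon bound to N8? There you start from a charge of -0.16 e on C2 at the reactant end of the path and arrive at a charge of -0.25 e on C2 at the transition state.

Now the height of the climb. The level is ωB97M-V/def2-TZVP//B3LYP-D3(BJ)/def2-SVP in the gas phase, the energies are given in electronic energy and a barrier is counted from the reactant at its lowest located minimum, unless something else is named. For this step the calculation gives a barrier that comes to 20.1 kcal/mol in electronic energy above the reactant at its lowest located minimum at ωB97M-V/def2-TZVP//B3LYP-D3(BJ)/def2-SVP in the gas phase. And where does the step end? It closes with a -17.2 kcal/mol reaction energy in electronic energy between the reactant and the product, each at its lowest located minimum at ωB97M-V/def2-TZVP//B3LYP-D3(BJ)/def2-SVP in the gas phase.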